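Your question was which bonds change in this step, and the drawing holds the answer: `[Pd+:6](<-[OH:5][B-:2]([c:4]1cccs1)(O)O)([c:1]1cnc(cn1)-n1nc(OC(C)C)c(Oc2c(cccc2F)F)c1C)<-[P:3](C(C)C)(C(C)C)C(C)C>>[Pd:6]([c:1]1ncc(-n2c(C)c(c(n2)OC(C)C)Oc2c(cccc2F)F)nc1)([c:4]1sccc1)(<-[P:3](C(C)C)(C(C)C)C(C)C)<-[OH:5][B:2](O)O`. The bond Pd6-C4 is completed, and C4-B2 is lost. The energies and coordinates were obtained with OrbMol v2, which is a neural network potential. On Pd6 the drawing puts a pyrazine ring at C1 and the oxygen O5 of the boronate. The phosphine is triisopropylphosphine, bound through P3. Boron B2 holds hydroxyl groups, O5 among them, and a thiophene ring at C4. The drawing leaves it out, but C4 bridges B2 and Pd6 from the start. What happens here is a transmetalation from a bound boronate. At the carbon across the ring from C1, the pyrazine carries a pyrazole ring bearing a methyl group, an isopropoxy group and a difluorophenoxy group. This is one step of the cycle, from a complex treated as formed.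

Working from the drawing alone, the forecaster saw a cationic, square-planar palladium with C1 opposite O5 and the phosphine opposite C4, and reasoned that the hydroxyl bridge already held the boronate against the metal, with no reorganisation or ligand loss needed. The anionic boron made its carbon bond strongly nucleophilic, the electron-rich thiophene ring could support the ipso carbon as it shifted, and the unscreened charge separation between metal and boronate in the gas phase drove the transfer. Against that stood the strong pull of the phosphine on the site C4 entered, along with some crowding, and the forecaster settled on a moderate barrier. The saddle point was pictured as fairly early, with Pd6-C4 tightened but still longer than its final bond, and C4-B2 stretched while boron began to flatten. The product was taken as a neutral diaryl palladium holding a weakly bound boric acid through O5, and charge annihilation plus a strong new metal-carbon bond seemed certain to outweigh the lost boron-carbon bond.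

Now compare that with the calculation. The zero is the first minimum, with gas-phase electronic energy. The profile climbs to a saddle point 7.1 kcal/mol above the start. The barrier belongs to a single starting conformer. The guess of 7.0 kcal/mol for the barrier turned out 0.1 kcal/mol too low. The end lies 8.8 kcal/mol below the start, and the profile also holds a return barrier of 15.9 kcal/mol. The guess for end minus start, -20.0 kcal/mol, turned out 11.2 kcal/mol too low. The potential imitates ωB97M-V in def2-TZVPD. At the transition state the four atoms on Pd6 pair off, C4 across from P3 and O5 across from C1. The angle P3-Pd6-C4 is 178° in the transition state and 173° in the form it reaches. Follow the carbon first. At the saddle point Pd6-C4 is 2.12 Å; it is 2.32 Å in the form it leaves and 2.04 Å in the form it reaches. On the forming bond at the transition state the forecaster said 2.20 Å, which is 0.08 Å too long. Then turn to the boron side. C4-B2 goes from 1.67 Å in the form it leaves to 2.03 Å at the transition state. On the breaking bond at the transition state the forecaster named 1.90 Å, which is 0.13 Å too short. The sum of the three oxygen-boron-oxygen angles at B2 reads 345° at the transition state, against 330° in the form it leaves and 360° in the form it reaches. B2-O5 is 1.54 Å in the form it leaves, 1.48 Å at the transition state and 1.40 Å in the form it reaches. The other bonds on the metal finish the picture. Pd6-P3 is 2.26 Å in the form it leaves, 2.32 Å in the transition structure and 2.38 Å in the form it reaches. Pd6-C1 moves from 1.98 Å in the form it leaves to 1.98 Å at the saddle point and to 1.97 Å in the form it reaches.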